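Student: When the three-membered ring in `NC(=O)C1(N)OO1` opens, where along the way does the energy peak, and how high is that peak?

Tutor: Let us begin with what the drawing tells us. In the labelled reactant `NC(=O)[C:7]1(N)[O:9][O:8]1` the carbon C7 belongs to a ring of three atoms, the other two being the oxygens O9 and O8, which are bonded to each other. Besides its two ring oxygens, C7 carries an amino group and the carbon of a carboxamide group. In the product `N/C([O-])=[C:7](/N)[O+:9]=[O:8]` the ring is gone. C7-O8 breaks, while O9 stays attached both to C7 and to O8. As drawn, O9 now bears a formal positive charge and is doubly bonded to O8, the oxygen of the former carboxamide ends singly bonded and bears a formal negative charge, and C7 is joined to the neighbouring carbon by a double bond. No new bond forms between atoms that were unconnected.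

What would one anticipate from that alone? The forecaster reasoned that a single bond cleavage with some reshuffling of electrons should pass through one transition state. It thought that the amino nitrogen would support C7 as the bond stretches, and that the carboxamide group would take up the negative charge left by the departing oxygen. The forecaster argued that this pairing of substituents should make the open form less costly than it would otherwise be. It also reasoned that separating charge without a surrounding medium should carry a penalty, so that the open form would lie above the closed ring. The forecaster concluded that the transition state should therefore look like the open form, with the breaking bond already long.

Now we walk along the path. Two conventions are needed before anything else. For the energies, barriers are counted from the minimum at the reactant end of the path; unless something else is named they are given in electronic energy, in the gas phase, at B3LYP-D3(BJ)/def2-SVP. For the bonding, by bond order is meant the Wiberg bond order in the IAO basis, by charge the IAO charge.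

The thing to watch is the distance between C7 and O8 and how much bonding remains between them. Near the middle of the opening, at 52% of the stretch of the path in which the bonds change the electronic energy at B3LYP-D3(BJ)/def2-SVP in the gas phase is 14.4 kcal/mol above the minimum at the reactant end of the path, with C7-O8 at 1.80 Å (bond order 0.45). A related marker for this bond is that C7-O8 reaches half of its change at 46% of the stretch of the path in which the bonds change.

Next, look at the same pair of atoms close to the end of the stretch, where the top of the profile is found: at 93% of the stretch of the path in which the bonds change the electronic energy at B3LYP-D3(BJ)/def2-SVP in the gas phase is 18.5 kcal/mol above the minimum at the reactant end of the path, with C7-O8 at 2.06 Å (bond order 0.20). On the location of the saddle point, the transition state comes at 93% of the stretch of the path in which the bonds change.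

That settles your question about the height. The calculation gives a barrier in electronic energy above the minimum at the reactant end of the path at B3LYP-D3(BJ)/def2-SVP in the gas phase that comes to 18.5 kcal/mol. Re-evaluating the energy on the same geometries yields a barrier in electronic energy above the minimum at the reactant end of the path at ωB97M-V/def2-TZVP//B3LYP-D3(BJ)/def2-SVP in the gas phase that comes to 21.7 kcal/mol.

What remains is to set the forecast against these results. Regarding the height, the blind forecast of 17.0 kcal/mol for the barrier in electronic energy above the minimum at the reactant end of the path at B3LYP-D3(BJ)/def2-SVP in the gas phase lies 1.5 kcal/mol under the calculated value and counts as a hit. The blind forecast that the transition state would be late holds: judged by how far the bond changes have come, the transition state is late. As to the course of the path, the forecast that the path would run in one stage holds: the path has a single stage.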